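In `CC(=O)[NH:9][CH2:4][CH2:6]C>>CC(=O)[NH+:9]=[CH-:4].C[CH3:6]`, C6-H4 forms. C4-H4 breaks, and C6-C4 breaks as well. In this step, as in every member of its class, a carbon-hydrogen bond forms, a carbon-carbon bond breaks, a carbon-hydrogen bond breaks and a carbon-nitrogen single bond becomes a double bond; the members are steps that start from one molecule, all from two public data sets and recomputed here. Membership goes by the changing bonds and by which of them share an atom, not by what else the molecule bears; the largest member has 10 non-hydrogen atoms. The reactant is a secondary amide with a straight propyl chain on nitrogen. N9 bears one hydrogen, an acetyl group and C4 of that chain; the carbonyl carbon of the acetyl group is bonded to N9 and carries a methyl group. C4 is a methylene carbon that carries H4 and one further hydrogen. C6 is the neighbouring methylene carbon, bonded to C4 on one side and to the terminal methyl group on the other. The two carbons that share the breaking bond C6-C4 are also the two carbons between which H4 changes partner. At the saddle point C4, C6 and H4 form a three-membered ring, with N9 outside it. One molecule of reactant gives two product molecules. One is ethane, in which C6 is a methyl carbon bearing the former H4. In the other, C4-N9 rises to a double bond; C4 bears one hydrogen and a formal negative charge, and N9 bears a formal positive charge. The two barriers are taken from the minimum at the reactant end of the path; one level serves throughout, B3LYP-D3(BJ)/def2-SVP in the gas phase, for geometries and harmonic frequencies too; in this class one molecule passes through the saddle point. Zero-point energy is what a molecule's vibrations keep at absolute zero; a barrier takes in its change from starting point to saddle point. With zero-point energy the barrier of this step reads 79.3 kcal/mol, in electronic energy 84.6 kcal/mol: they differ by the correction, -5.3 kcal/mol. Counted over 89 of the class's steps, the correction has a median of -5.0 kcal/mol; the middle four fifths reach from -5.6 kcal/mol to -4.2 kcal/mol; the step told here lies inside that range. To estimate a further step of this class, take 5.0 kcal/mol off its electronic barrier and expect to be within 0.8 kcal/mol, as for at least four in five counted steps. For this step the median correction gives 79.6 kcal/mol, the computed barrier 79.3 kcal/mol: a gap of 0.3 kcal/mol, inside the margin.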